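The ring of `[H]/N=[C:3]1\OC[C@@H:9]1[NH2:6]` has four atoms, one of them an oxygen. C3 carries that ring oxygen and an exocyclic imine group, while its ring neighbour C9 carries the amino group whose nitrogen is N6, and a methylene carbon links C9 to the oxygen. The step as drawn is `[H]/N=[C:3]1\OC[C@@H:9]1[NH2:6]>>[H]/N=[CH:3]\OC/[CH:9]=[N:6]\[H]`. Reading the two sides against each other, C3-H6 forms, N6-H6 and C9-C3 break, and N6-C9 rises to a double bond. The hydrogen H6 passes from N6 to C3 as the ring opens to a chain with an imine group at each end.

In what follows, the charges are IAO charges and the bond orders are of Wiberg's kind, in the IAO basis, at B3LYP-D3(BJ)/def2-SVP.

The forecaster reasoned that a hydrogen shift across four centres would be costly because the hydrogen could not sit on a straight line between N6 and C3. It argued that the opening of the ring should repay part of that cost, and that the developing N6-C9 double bond should help too. It expected a barrier clearly beneath that of an unassisted four-centre shift. At the transition state the hydrogen should be caught in mid-flight, with N6-H6 stretched and C3-H6 still long. The forecaster concluded that the breaking N6-H6 would have progressed further than the forming C3-H6.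

The geometry comes next. At the transition state C3, C9, N6 and H6 make up a ring of four atoms. The calculation begins from N6-H6 at 1.02 Å at the reactant end of the path and C9-C3 at 1.53 Å. The optimised saddle point has lengths of 1.72 Å for C3-H6 and 1.40 Å for N6-H6 and 2.05 Å for C9-C3 at the transition state. For the forming bond, the forecast of 1.50 Å for C3-H6 was 0.22 Å too short. The forecast of 1.30 Å for N6-H6 was 0.10 Å too short, which counts as a hit.

How far has each bond come? C3-H6 has made 15% of its change in bond order, and N6-H6 has made 72% of its change in bond order. Concerning the migrating hydrogen, the blind forecast that N6-H6 would be further along than C3-H6 at the transition state holds: at the transition state, C3-H6 is less advanced than N6-H6. Turning to the ring bond, at the transition state, C9-C3 is further along than C3-H6, and along the path C3-H6 lags behind C9-C3. The saddle point also has N6-C9 with a bond order of 1.20 at the transition state. On average the three forming and breaking bonds stand at 52% of their change in bond order, and this is a central transition state. The path runs in one stage.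

What happens to the charge on the travelling hydrogen? The calculation sets 0.25 e on H6 at the reactant end of the path beside 0.35 e on H6 at the transition state. Its destination C3 has 0.32 e on C3 at the reactant end of the path and 0.14 e on C3 at the transition state.

Only now comes the height of the step. Here, unless something else is named, an energy here is an electronic energy at M06-2X/def2-TZVP on geometries from B3LYP-D3(BJ)/def2-SVP in the gas phase, and a barrier is counted from the minimum at the reactant end of the path. The optimised path has a barrier of 99.1 kcal/mol in electronic energy above the minimum at the reactant end of the path at M06-2X/def2-TZVP//B3LYP-D3(BJ)/def2-SVP in the gas phase. The blind forecast of 42.0 kcal/mol for the barrier in electronic energy above the minimum at the reactant end of the path at M06-2X/def2-TZVP//B3LYP-D3(BJ)/def2-SVP in the gas phase was 57.1 kcal/mol too low. For the whole step the calculation finds a reaction energy in electronic energy between the minima at the two ends of the path at M06-2X/def2-TZVP//B3LYP-D3(BJ)/def2-SVP in the gas phase that comes to 5.3 kcal/mol.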